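Question: what changes in the step `C[C@@:9]1(C(F)F)[CH2:1][O:7][C:3]1=O>>C[C:9](C(F)F)=[C:3]=O.[CH2:1]=[O:7]`, bond by bond, and what stands on each side of it?

C9-C1 and O7-C3 are the two bonds that break. The step drawn here, read from left to right, is a [2+2] cycloreversion of a beta-lactone to a ketene and a carbonyl compound.

The reactant `C[C@@:9]1(C(F)F)[CH2:1][O:7][C:3]1=O` is a four-membered lactone. Its ring runs from C9 through C1, O7 and C3 back to C9. C3 is the carbonyl carbon, bonded to the ring oxygen O7 and to an oxygen outside the ring. C1 is a methylene carbon between C9 and O7. C9 carries a methyl group and a difluoromethyl group, and the drawing gives it a stereo mark.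

Two molecules stand on the product side. In the ketene `C[C:9](C(F)F)=[C:3]=O`, C9-C3 rises to a double bond, and C9 has lost its stereo mark. Formaldehyde `[CH2:1]=[O:7]` consists of C1 and O7 with their hydrogens, and C1-O7 rises to a double bond. No bond joins two atoms that were apart in the reactant.

One set of geometries, optimised at B3LYP-D3(BJ)/def2-SVP, serves both levels; reaction energies are differences between the separate, relaxed molecules of the two sides; all energies are electronic energies in the gas phase. This step's reaction energy reads 34.4 kcal/mol at B3LYP/def2-SVP and 38.6 kcal/mol at B3LYP-D3(BJ)/def2-SVP: a shift of +4.2 kcal/mol. For this class (167 counted steps), the shift has its median at +5.4 kcal/mol; +3.8 kcal/mol to +6.6 kcal/mol holds eight of ten; this step, one of those counted, lies inside that span. For a further step in this class, add 5.4 kcal/mol to its reaction energy at B3LYP/def2-SVP to estimate the one at B3LYP-D3(BJ)/def2-SVP, give or take 1.6 kcal/mol (how far that span reaches from its median); the margin is on the shift between the two levels alone, not on how accurate either level is. Applied to this step, the rule turns 34.4 kcal/mol into 39.8 kcal/mol (plus 5.4 kcal/mol); at B3LYP-D3(BJ)/def2-SVP the calculation gives 38.6 kcal/mol, a gap of 1.2 kcal/mol, inside the margin.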